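Which bonds change in the step `CC(=O)[C:3]#[N+:4][O-:2].CC(=O)[C:6]#[CH:1]>>CC(=O)[c:3]1[n:4][o:2][c:6](C(C)=O)[cH:1]1`, and what does its barrier come to in two kinds of calculation on one set of geometries?

An acetyl group sits directly on C3, the carbon end of the nitrile oxide `CC(=O)[C:3]#[N+:4][O-:2]`. In that molecule the chain runs C3, N4, O2: C3 is triply bonded to N4, N4 carries a formal positive charge, and the terminal O2 carries a formal negative charge. A second acetyl group sits directly on C6 of the alkyne `[CH:1]#[C:6]C(C)=O`, and C1, at the other end of that triple bond, bears one hydrogen. Each molecule therefore brings one acetyl group to the step, on a reacting carbon.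

The step drawn here, read from left to right, is a 1,3-dipolar cycloaddition of a nitrile oxide to an alkyne.

Two bonds form, one at each end of the chain. The new bond C3-C1 joins the carbon of the nitrile oxide to the hydrogen-bearing carbon of the alkyne. The new bond O2-C6 joins the oxygen of the nitrile oxide to the acetyl-bearing carbon of the alkyne. The triple bond C3-N4 drops to a double bond, and the triple bond C1-C6 drops to a double bond. N4-O2 is drawn as a single bond on both sides. At the transition state the reacting atoms form a ring of five atoms.

The product `CC(=O)[c:3]1[cH:1][c:6](C(C)=O)[o:2][n:4]1` is an isoxazole, uncharged as drawn. Its new ring has C1 between the two acetyl-bearing carbons on one side and N4 and O2 between them on the other, and C1 still bears its hydrogen.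

Both barriers are electronic energies in the gas phase, counted from the separated molecules, on geometries from B3LYP-D3(BJ)/def2-SVP. At B3LYP-D3(BJ)/def2-SVP this step's barrier is 2.7 kcal/mol, at B3LYP-D3(BJ)/def2-TZVP 5.4 kcal/mol: a move by +2.7 kcal/mol. In its class, 107 steps computed alike, the same change comes to +2.8 kcal/mol in the median and to between +2.2 kcal/mol and +3.7 kcal/mol in eight of ten: this step lies inside that span. In eight of ten or more of these steps the class's median, added to the barrier at B3LYP-D3(BJ)/def2-SVP, gave the barrier at B3LYP-D3(BJ)/def2-TZVP to within 0.9 kcal/mol: on a next step of the class computed alike allow for that much. On this step itself 2.7 kcal/mol with the median added gives 5.5 kcal/mol, 0.1 kcal/mol from the 5.4 kcal/mol at B3LYP-D3(BJ)/def2-TZVP: within that allowance.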